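The forecaster thought at once of a cycloaddition in which a three-atom unit of one molecule closes onto the triple bond of the other. We can follow that on the board from the drawings alone. For the names, partner A is `CC(=O)[C:1](C)=[N+:3]=[N-:7]`, which bears C1, N3 and N7, and partner B is `C[C:4]#[C:5]Br`, which bears C4 and C5. C1 carries a methyl group and an acetyl group, and N7 is the terminal nitrogen of the chain. On the alkyne, C4 carries the methyl group and C5 the bromine. C1-C5 forms and N7-C4 forms, and the product drawn is `CC(=O)[C@]1(C)N=NC(C)=C1Br`, a ring of five atoms with two adjacent nitrogens.

Now the reasoning toward the barrier. The forecaster reasoned that the acetyl group pulls electron density away from C1 and pushes the occupied frontier orbital of the nitrogen-bearing molecule down. It thought that neither methyl nor bromine would shift the frontier orbitals of the alkyne strongly. The forecaster concluded that the orbital match would be mediocre, so that the climb should lie above that of a fast cycloaddition with an activated alkyne.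

On the geometry, the forecaster argued that the carbon end of the three-atom unit would be the better nucleophile. It expected C1-C5 to be the shorter of the two new contacts and N7-C4 to trail at a greater distance. The forecaster pictured both contacts as still long at the saddle point. With a strongly exothermic ring closure to come, it expected the transition state to sit early on the path.

We turn to the optimised saddle point and start with distances. The reacting atoms form a ring of five atoms there, and the carbon-carbon contact appears as C1-C5 at 2.30 Å at the transition state. The forecast of 2.25 Å for C1-C5 came out 0.05 Å too short, which counts as a hit. The nitrogen-carbon contact comes next, with N7-C4 at 2.27 Å. For this second distance, the forecast of 2.60 Å for N7-C4 came out 0.33 Å too long.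

How much bonding is there at these distances? A word on definitions: by bond order is meant the Wiberg bond order in the IAO basis, by charge the IAO charge, at B3LYP-D3(BJ)/def2-SVP. With that settled, the bond order of C1-C5 at the transition state, 0.27, and that of N7-C4, 0.26, are about the same. The calculation also reports a synchronicity of 0.94 at the transition state, and the path runs in one stage. Measured against the finished bonds, the two forming bonds have made 25% of their change in bond order on average at the transition state. Regarding the position of the saddle point along the path, the blind forecast that the transition state would be early holds: the transition state is early.

That leaves the height of the climb, and we need a convention for it: what follows is enthalpy at ωB97M-V/def2-TZVP on geometries from B3LYP-D3(BJ)/def2-SVP in the gas phase wherever nothing else is named, with each barrier counted from the complex of the two partners. The ring closure comes with a reaction energy of -48.8 kcal/mol in enthalpy between the minima at the two ends of the path at ωB97M-V/def2-TZVP//B3LYP-D3(BJ)/def2-SVP in the gas phase. At the saddle point itself the calculation finds a barrier of 20.8 kcal/mol in enthalpy above the complex of the two partners at ωB97M-V/def2-TZVP//B3LYP-D3(BJ)/def2-SVP in the gas phase. As to that height, the blind forecast of 21.0 kcal/mol for the barrier in enthalpy above the complex of the two partners at ωB97M-V/def2-TZVP//B3LYP-D3(BJ)/def2-SVP in the gas phase came out 0.2 kcal/mol too high, which counts as a hit.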